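`C[C:3]1([OH:9])C([CH:7]=[O:4])[C:1]1(C)C`

On the three-membered ring of the reactant, one carbon, C3, bears a hydroxyl group and a methyl group, a second, C1, bears two methyl groups, and the third ring carbon bears a formyl group whose carbon is C7. The step as drawn is `C[C:3]1([OH:9])C([CH:7]=[O:4])[C:1]1(C)C>>C[C:3](C1[CH:7]([OH:4])[C:1]1(C)C)=[O:9]`. A carbon-carbon bond forms, a hydrogen-oxygen bond forms, a carbon-carbon bond breaks, a hydrogen-oxygen bond breaks, a carbon-oxygen single bond becomes a double bond and a carbon-oxygen double bond becomes a single bond: this step and the other members of its class, steps that start from one molecule, taken from two public data sets and computed anew, share this pattern of bonds. For the class it counts which bonds change and which of them share an atom, nothing else in the molecule; no member has more than 10 non-hydrogen atoms. The hydroxyl group on C3 consists of the oxygen O9 and the hydrogen H9, and C7 is double-bonded to O4 and carries one hydrogen of its own. C1 carries no hydrogen, and C7 stands one atom away from it, across the ring carbon bearing the formyl group. The ring bond C3-C1 breaks, and the new bond C1-C7 forms. At the oxygens, O9-H9 breaks and O4-H9 forms, while C3-O9 rises to a double bond and C7-O4 drops to a single bond. At the saddle point, C3, O9, H9, O4, C7 and C1 form a ring of six atoms. The product holds a new three-membered ring, made up of C1, C7 and the carbon that carried the formyl group. In it, C7 bears a hydroxyl group made of O4 and the former H9, and C3 is a ketone carbon outside the ring.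
Barriers from the minimum at the reactant end of the path, in electronic energy, in the gas phase, on geometries optimised at B3LYP-D3(BJ)/def2-SVP. This step's barrier reads 48.9 kcal/mol at M06-2X/def2-TZVP and 48.7 kcal/mol at ωB97M-V/def2-TZVP, a move by -0.2 kcal/mol. The class's own record, 178 steps computed alike: a median move of +0.4 kcal/mol, eight of ten from -0.5 kcal/mol to +2.2 kcal/mol: this step lies inside that span. The class's median move is small, +0.4 kcal/mol, so it is the allowance that counts; for a next step of this class computed alike, add the class's median to its barrier at M06-2X/def2-TZVP and allow 1.8 kcal/mol either way for the barrier at ωB97M-V/def2-TZVP: the sum lay that near in eight of ten or more of the steps counted. This step's own barriers, 48.9 kcal/mol at M06-2X/def2-TZVP and 48.7 kcal/mol at ωB97M-V/def2-TZVP, differ by 0.2 kcal/mol; the sum with the median, 49.3 kcal/mol, is 0.6 kcal/mol off, within the allowance; for this one step adding the median widens the miss. This step is itself among the 178 steps counted.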